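In `CN(C)C(=O)[C:7]1=[CH:1][CH2:6][C:5](=[O:9])[CH2:3]1>>CN(C)C(=O)[C:7]([CH:1]=[CH2:6])=[CH2:3].[C-:5]#[O+:9]`, the bonds C6-C5 and C3-C5 have to break, and no new pair of atoms gets a bond. The step drawn here, read from left to right, is a cheletropic loss of carbon monoxide from a cyclic ketone to a diene.

I start with what is on the left. The starting material is a five-membered carbon ring, and going round it the atoms run C7, C1, C6, C5, C3 and back to C7. C5 is the ketone carbon. It carries O9 and has a methylene neighbour on each side, C6 on one and C3 on the other. The ring's double bond lies between C7 and C1, and neither of those two atoms is bonded to C5.

Now the bookkeeping, one bond at a time. C6-C5 breaks. C3-C5 breaks. Those two losses free C5 and O9 as a molecule of two atoms, carbon monoxide, and C5-O9 rises to a triple bond as drawn, with a formal negative charge on C5 and a formal positive charge on O9. What stays behind is an open chain of four carbons, C3, C7, C1 and C6 in that order. Three changes turn this chain into the diene. C6-C1 rises to a double bond. C7-C3 rises to a double bond. C1-C7 drops to a single bond. No hydrogen moves anywhere in the step.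

Next, what the reacting atoms carry. C7 bears the dimethylamide group, attached through the amide's carbonyl carbon, and it has no hydrogen. C1 bears one hydrogen. C3 and C6 each bear two hydrogens, and both end up as the methylene ends of the diene. The two breaking bonds are therefore different as drawn. C3 is bonded directly to C7, the carbon with the amide on it, whereas C6 is bonded to C1, the carbon with the hydrogen, and stands two bonds from C7. In the product the dimethylamide group stays on C7, an inner carbon of the diene, and the amide itself is untouched.

How far a bond has come means the share that it has made of its change in Wiberg bond order between the path's two ends; energies are electronic, at B3LYP-D3(BJ)/def2-SVP, in the gas phase, counted from the minimum at the reactant end of the path. The barrier comes to 51.7 kcal/mol, the reaction energy to +31.0 kcal/mol. The saddle point has C6-C5 at 2.23 Å (bond order 0.34) and C3-C5 at 2.05 Å (bond order 0.44). On the mean the two breaking bonds have come 59% of their way at the saddle point; the 333 steps of its class computed alike show a median of 58%, eight of ten between 56% and 60%: this step lies at the upper edge of that span, within a point of its end. Halved at the median of their reaction energies, +28.4 kcal/mol, these steps show a median of 57% at the saddle points of the less uphill half and of 58% in the other half: within a point of each other: in this class the two halves do not part; this step is of the more uphill half. Beside two other classes computed alike, from the most downhill on, each with its median reaction energy and the median of how far the bonds have come at its saddle points: 45 steps of the kind an addition of a singlet carbene to an alkyne (a cyclopropene forms): -66.8 kcal/mol, 26%; 299 steps of the kind a 1,3-dipolar cycloaddition of a sulfine (a thiocarbonyl oxide) to an alkene: -30.6 kcal/mol, 37%; this step's own class, 333 steps: +28.4 kcal/mol, 58%. On a next step of this step's class allow for 2 points to either side of the class's median: eight of ten or more of its steps lie within that. For steps of this kind the more reliable ωB97M-V/def2-TZVP puts the reaction energy about 4 kcal/mol lower than B3LYP-D3(BJ)/def2-SVP does, which would make it about +27 kcal/mol for this step. At ωB97M-V/def2-TZVP the median reaction energy for this step's class would be about +24 kcal/mol in place of +28.4 kcal/mol. At ωB97M-V/def2-TZVP the median reaction energy for the 1,3-dipolar cycloaddition of a sulfine to an alkene would be about -27 kcal/mol in place of -30.6 kcal/mol.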